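`[CH:5]#[N+:1][CH2-:4].[CH2:7]=[O:3]>>[CH:5]1=[N:1][CH2:4][O:3][CH2:7]1`

`c1ccc([C:5]#[N+:1][CH2-:4])cc1.[CH2:7]=[O:3]>>c1ccc([C:5]2=[N:1][CH2:4][O:3][CH2:7]2)cc1`

The pair shown is made of two reactions of a single class: from left to right as drawn, a 1,3-dipolar cycloaddition of a nitrile ylide to a carbonyl group each time.

One group separates the two structures: the hydrogen member carries a hydrogen atom on C5, and the phenyl member carries a phenyl group there. On the left-hand side of each reaction stand two molecules, the nitrile ylide and formaldehyde. In the ylide, C5 is triply bonded to N1, which bears a positive formal charge, and N1 is singly bonded to C4, a methylene end with a negative formal charge. In formaldehyde, C7 is doubly bonded to O3. The right-hand side of each reaction is one uncharged molecule with a five-membered ring. The ring runs from C5 through N1, C4, O3 and C7 back to C5. Two bonds are new there: C5-C7 and C4-O3. C7-O3 drops to a single bond, and the triple bond at N1 appears as a double bond to C5. Every pair of atoms bonded on the left-hand side remains bonded on the right-hand side. The changed group stands directly on C5, an atom whose bonds change: on the left-hand side it is attached to the triply bonded carbon, and on the right-hand side to the ring carbon that holds the double bond to N1 and the new bond to C7.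

The reaction energies compared are electronic ones, from the single level B3LYP-D3(BJ)/def2-SVP; reaction energies are ranked with their signs, the more negative being the lower, and not ranked at 1.0 kcal/mol or less apart; for both members the reaction energy is taken between the separate, relaxed molecules of the two sides, right-hand side less left-hand side; reactants and products keep their gas-phase structures, and the solvent model is applied to these in a single-point calculation.

In the gas phase, -59.4 kcal/mol is computed as the reaction energy of the hydrogen member, -61.5 kcal/mol as that of the phenyl member; the difference comes to 2.1 kcal/mol, and the lower value belongs to the phenyl member.

The reaction energies in a conductor-like polarizable continuum model of toluene are -58.6 kcal/mol (the hydrogen member) and -60.7 kcal/mol (the phenyl member); the phenyl member's reaction energy is the lower of the two, by 2.1 kcal/mol.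

The phenyl member's reaction energy less the hydrogen member's equals the energy of an exchange on paper, in which the phenyl member's reaction runs forwards and the hydrogen member's backwards.

From the gas phase to the conductor-like model of toluene, +0.8 kcal/mol is the shift of the hydrogen member's reaction energy and +0.8 kcal/mol that of the phenyl member's; the difference is -2.1 kcal/mol both times: unchanged to the tenth.

The count for this class covers 35 pairs built from 33 reactions: a reaction energy shifts by 1.2 kcal/mol in the median, a difference by 0.1 kcal/mol (sizes only); eight in ten differences change by 0.3 kcal/mol at most; of 25 pairs with a lower member in the gas phase, that member is still the lower in the conductor-like model of toluene in 23, the other one in none, and the call is too close in 2; that count includes this pair.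

If the pair is a new one of this class, take the difference in the conductor-like model of toluene to be its value in the gas phase: within 0.3 kcal/mol of that value eight times out of ten; the ranking is kept in 23 of 25 ranked pairs; single reaction energies are shifted at least twice as much, 1.2 kcal/mol against 0.1 kcal/mol in the median; agreement between the two settings is counted; the accuracy of the continuum model is a separate matter.

In this pair the difference is the same to the tenth at both settings, within the rule's 0.3 kcal/mol; the ranking is the same both times: the phenyl member lies lower in the gas phase and in the conductor-like model of toluene.

How often such an estimate holds was counted on some computed cases of the class; for further cases it may hold less often.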